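`C[CH:8]=[N+:1]=[N-:3].CC(=O)O[CH:7]=[C:2](C)C`

The bonds to make are C8-C2 and N3-C7, and the drawing that goes with them is `C[CH:8]=[N+:1]=[N-:3].CC(=O)O[CH:7]=[C:2](C)C>>CC(=O)O[C@@H:7]1[N:3]=[N:1][C@@H:8](C)[C:2]1(C)C`. On the left stand diazoethane and an alkene with an acetate group on one end. Diazoethane is a chain of three heavy atoms with a methyl group on its carbon end: C8 carries that methyl group and a hydrogen, N1 is drawn with the plus charge and N3 with the minus charge. In the alkene, C7 carries the acetate oxygen and a hydrogen, and C2 carries two methyl groups.

Now pair up the ends. C8 pairs with C2, and N3 pairs with C7. The carbon with the acetate therefore ends up bonded to nitrogen, and the carbon with one methyl group ends up bonded to the carbon with two. C8-N1 drops to a single bond, and C2-C7 drops to a single bond. N1-N3 is drawn double on both sides, and the formal charges on N1 and N3 are gone from the product. Every atom of both molecules ends up in the one product, so nothing leaves. The acetate group comes along untouched on C7, and the methyl groups stay where they are.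

Walk round the product and the new ring as drawn has five members: C7, N3, N1, C8 and C2. Its nitrogen-nitrogen double bond is flanked by C7 and C8, which are both stereocentres as drawn, and C2 has four carbon neighbours.

Both new bonds belong to the same step, with one saddle point between the complex of the two partners and the product. At that saddle point the reacting atoms form a ring of five atoms, C8, N1, N3, C7 and C2. How high is that pass?

Each number in a solvent rests on single points at the gas-phase geometries, in electronic energy at B3LYP-D3(BJ)/def2-SVP, and is set against the gas phase; the barrier is counted from the complex of the two partners; up to 0.5 kcal/mol counts as about the same. For this ring closure the calculation finds a barrier of 20.7 kcal/mol in the gas phase. Acetonitrile raises the barrier by 0.3 kcal/mol in the conductor-like model and raises it by 0.1 kcal/mol in SMD: both count as about the same as in the gas phase. Toluene raises the barrier by 0.2 kcal/mol in the conductor-like model and raises it by 0.2 kcal/mol in SMD: both count as about the same as in the gas phase. Acetonitrile and toluene leave the barrier about where the other does, 0.1 kcal/mol apart, both in the conductor-like model. Charges are IAO charges. The labelled atoms are C8, N1 and N3 of diazoethane and C7 and C2 of the alkene: at them C8-C2 and N3-C7 form, C8-N1 and C2-C7 drop to single bonds, and N1-N3 is drawn double on both sides. The labelled atoms bear 0.31 e less charge, whatever its sign, at the transition state than at the reactant end of the path. Take 100 steps computed alike whose labelled atoms bear over 0.10 e less charge, signs aside, at the transition state: acetonitrile in the conductor-like model lowers the barrier in 31 of them, leaves it about the same in 36 and raises it in 33; this step is among the 36 with about the same barrier; in SMD acetonitrile leaves this step's barrier about the same.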